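`O=[C:6]=[CH:3]F.FC[CH:8]=[O:7]`

Look with me at what sits on the reacting atoms before you think about any energy. The aldehyde partner is the same in all four reactions, `[O:7]=[CH:8]CF`: its carbonyl carbon C8 carries one hydrogen and a neighbouring carbon that bears the fluorine, and its carbonyl oxygen O7 is bonded to C8 alone. The other partner is a ketene, and here the members part ways. Its central carbon C6 holds a carbonyl oxygen and C3. Its end carbon C3 holds one hydrogen and the group that varies: fluorine in `O=C=CF`, chlorine in `O=C=CCl`, a methyl group in `CC=C=O` and bromine in `O=C=CBr`.

What has to happen to these atoms? Take the fluoro member as your drawing: `O=[C:6]=[CH:3]F.FC[CH:8]=[O:7]>>O=[C:6]1[C@H:3](F)[C@H:8](CF)[O:7]1`. The same change runs through all four. C3-C8 forms and C6-O7 forms, so the two molecules join at two places. C3-C6 drops to a single bond, and C8-O7 drops to a single bond. Two molecules go in and one comes out. The product `O=C1O[C@@H](CF)[C@H]1F` holds a four-membered ring of three carbons and one oxygen, and a carbonyl group stays on that ring. On the aldehyde side, nothing forms or breaks at the carbon that bears the fluorine.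

Where does the varied group stand relative to all this? Directly on C3, an atom of the new C3-C8 bond, and one bond away from C6. In the product it stays on C3, and the carbon with the fluorine of the aldehyde partner stands on the neighbouring ring atom C8. You can sort the four members as drawn. In three of them C3 is bonded directly to a halogen atom, and in the fourth C3 is bonded to carbon.

What would you guess from these drawings alone? The forecaster reasoned that a halogen would pull electron density away inductively. It reasoned that this would make C6 a better target for O7 and would ease a negative charge growing on C3. The forecaster concluded that all three halogen members should react more easily than the methyl member. It argued that a methyl group would be a weak donor, which would raise the energy of the transition state and leave C6 less electrophilic. Among the halogens, large and polarizable atoms like bromine and chlorine should stabilise the adjacent charge well. Fluorine was expected to suffer lone-pair repulsion with the charge on C3 and to donate back into the ketene, and that would offset part of its inductive pull. The forecaster expected that the barriers would rise in the order bromo, chloro, fluoro, methyl.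

Now for the calculation. Before any energy, you need its convention: barriers are counted from the separated molecules; unless something else is named they are given in electronic energy, in the gas phase, at ωB97M-V/def2-TZVP//B3LYP-D3(BJ)/def2-SVP. The blind forecast that the barriers would rise in the order the bromo member, the chloro member, the fluoro member and the methyl member does not hold: in rising order of the barrier in electronic energy above the separated molecules at ωB97M-V/def2-TZVP//B3LYP-D3(BJ)/def2-SVP in the gas phase: the fluoro member, 12.6 kcal/mol; the chloro member, 18.2 kcal/mol; the bromo member, 19.4 kcal/mol; the methyl member, 22.2 kcal/mol. The series spans a range of 9.6 kcal/mol between the lowest and the highest value of the barrier in electronic energy above the separated molecules at ωB97M-V/def2-TZVP//B3LYP-D3(BJ)/def2-SVP in the gas phase in the series.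

Now look at the saddle point of each member. One more convention for what you read there: the bond orders are of Wiberg's kind, in the IAO basis, at B3LYP-D3(BJ)/def2-SVP. The transition state is early in all four members.

What does that look like bond by bond? In the fluoro member, C3-C8 has covered 26% of the way to its product bond order at the transition state of the fluoro member, and C6-O7 has covered 30% of the way to its product bond order. C6-O7 and C3-C8 are about equally far along at the transition state of the fluoro member. And the bromo member? There, C3-C8 has covered 32% of the way to its product bond order at the transition state of the bromo member, and C6-O7 has covered 32% of the way to its product bond order. C3-C8 and C6-O7 are about equally far along at the transition state of the bromo member.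

Now put one figure per member side by side. Start with the fluoro and chloro members: on average the two forming bonds stand at 28% of their change in bond order at the transition state of the fluoro member, and on average the two forming bonds stand at 31% of their change in bond order at the transition state of the chloro member. The methyl and bromo members complete the set: on average the two forming bonds stand at 33% of their change in bond order at the transition state of the methyl member, and on average the two forming bonds stand at 32% of their change in bond order at the transition state of the bromo member.

How evenly do the two new bonds change? The synchronicity is the number to read, and here you find a synchronicity of 0.94 at the transition state of the fluoro member and a synchronicity of 0.95 at the transition state of the chloro member. The remaining two members show a synchronicity of 0.97 at the transition state of the methyl member and a synchronicity of 1.00 at the transition state of the bromo member.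

One quantity remains, and it belongs to the two ends of the reaction, with no saddle point in it. In rising order of the reaction energy in electronic energy between the separate, relaxed molecules of the two sides at ωB97M-V/def2-TZVP//B3LYP-D3(BJ)/def2-SVP in the gas phase: the fluoro member, -45.2 kcal/mol; the chloro member, -38.5 kcal/mol; the bromo member, -37.0 kcal/mol; the methyl member, -35.4 kcal/mol. Does the reaction energy go along with the barrier here?

Among the four members, the reaction energy between the separate, relaxed molecules of the two sides rises with the barrier in electronic energy above the separated molecules at ωB97M-V/def2-TZVP//B3LYP-D3(BJ)/def2-SVP in the gas phase.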